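An ester oxygen and a cyano group share one carbon, and a methyl group stands right next to that carbon, as the labelled step shows: `C[C:7](=[O:6])[O:9][C@H:4](C#N)[CH3:8]>>C[C:7]([OH:6])=[O:9].N#C[CH:4]=[CH2:8]`. The step drawn here, read from left to right, is an ester pyrolysis (syn elimination of an acid from a carboxylic or carbonic ester). On the left stands one molecule, the acetate ester `C[C:7](=[O:6])[O:9][C@@H:4]([CH3:8])C#N`. In it, C4 is the carbon that carries the cyano group and is drawn with a defined configuration, O9 is the ester oxygen on C4, and C8 is the methyl carbon that holds H8. C7 is the carbonyl carbon and O6 its carbonyl oxygen. On the right stand two molecules: acetic acid, `C[C:7](=[O:9])[OH:6]`, and acrylonitrile, `[CH2:8]=[CH:4]C#N`. The new bond on the product side is H8-O6, which puts the hydrogen from the methyl carbon on the former carbonyl oxygen. The bonds that are gone are H8-C8 and C4-O9. C8-C4 rises to a double bond, the alkene of acrylonitrile. In the acid, O9-C7 rises to a double bond and C7-O6 drops to a single bond. At the transition state, H8, C8, C4, O9, C7 and O6 form a ring of six atoms. In this class one molecule becomes two; everything here is at B3LYP-D3(BJ)/def2-SVP in the gas phase, the geometries and harmonic frequencies too; the two reaction energies told here are taken between the separate, relaxed molecules of the two sides, as the product side's energy less the reactant side's; 298.15 K, every species an ideal gas at 1 atm. For this step the calculation gives a reaction energy of 16.8 kcal/mol in electronic energy and of 2.8 kcal/mol in free energy: its correction is -14.0 kcal/mol. By itself the entropy term is -11.9 kcal/mol: each of the two products has translation and rotation of its own, where the one reactant had a single share; zero-point energy and thermal enthalpy make up the other -2.1 kcal/mol of the correction. Over all 8,144 computed steps in which one molecule becomes two, whatever their class, none larger than 24 non-hydrogen atoms, the correction has a median of -15.1 kcal/mol, and four in five lie between -17.1 kcal/mol and -13.3 kcal/mol; where no class is known, take 15.1 kcal/mol off the electronic reaction energy and keep a margin of 2.0 kcal/mol. The margin is too narrow for some kinds of splitting, though, which take off about 18 kcal/mol. -14.9 kcal/mol is the median correction of 226 counted steps of this one class; four in five of them lie from -15.9 kcal/mol to -14.0 kcal/mol; the step told here stands at the upper end of that range. Knowing the class sharpens the estimate: take 14.9 kcal/mol off the electronic reaction energy of a further step to reach the one in free energy, margin 1.0 kcal/mol, as far as that range reaches from the median; such a margin covers the correction alone and says nothing of how accurate either reaction energy is. For this step the coarser estimate is 1.7 kcal/mol, the computed value 2.8 kcal/mol: 1.1 kcal/mol away, inside the coarser rule's margin of 2.0 kcal/mol. By the class's median, 16.8 kcal/mol less 14.9 kcal/mol, the estimate for this step is 1.9 kcal/mol: a gap of 0.9 kcal/mol to the computed 2.8 kcal/mol, inside the class's margin of 1.0 kcal/mol; the nearer estimate is the class's.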